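The 1,3-dioxolan-2-yl member: `[N-:3]=[N+:8]=[O:1].C/[CH:5]=[CH:4]\C1OCCO1>>C[C@H:5]1[O:1][N:8]=[N:3][C@H:4]1C1OCCO1`

The cyanomethyl member: `[N-:3]=[N+:8]=[O:1].C/[CH:5]=[CH:4]\CC#N>>C[C@H:5]1[O:1][N:8]=[N:3][C@H:4]1CC#N`

Read from left to right, both reactions drawn here are of one class: each is a 1,3-dipolar cycloaddition of nitrous oxide to an alkene.

The single change between the two structures is the group on C4. In the 1,3-dioxolan-2-yl member that group is a saturated five-membered ring of two oxygen atoms and three carbon atoms, bound to C4 through the carbon that stands between the two oxygens. In the cyanomethyl member it is a methylene carbon bound to C4 and carrying a cyano group. The rest of each alkene is drawn alike: C4 is doubly bonded to C5, C5 carries a methyl group, and the methyl group and the varied group stand cis across the double bond. Both reactions share one partner, a linear molecule with N3 at one end, N8 in the centre and O1 at the other end. Two bonds form in each reaction, O1-C5 and N3-C4, and the drawing shows no bond that breaks. O1-N8 drops to a single bond, and C5-C4 drops to a single bond. The varied group sits directly on C4, an atom of the new N3-C4 bond. Each product is a five-membered ring running through O1, N8, N3, C4 and C5, in which C4 and C5 are stereocentres.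

Every barrier below is an electronic energy at B3LYP-D3(BJ)/def2-SVP; both media use one set of geometries, optimised in the gas phase; the zero of both barriers is the separated molecules; a gap is called only where it is larger than 1.0 kcal/mol. For the 1,3-dioxolan-2-yl member the barrier in the gas phase is 20.8 kcal/mol, for the cyanomethyl member it is 22.3 kcal/mol; the 1,3-dioxolan-2-yl member's is the lower by 1.5 kcal/mol. The 1,3-dioxolan-2-yl member comes to a barrier of 22.6 kcal/mol in a conductor-like polarizable continuum model of acetonitrile, the cyanomethyl member to one of 22.9 kcal/mol: 0.3 kcal/mol apart, and so too close to call. The 1,3-dioxolan-2-yl member's barrier moves by +1.8 kcal/mol from the gas phase to the conductor-like model of acetonitrile, the cyanomethyl member's by +0.6 kcal/mol; the cyanomethyl member's barrier less the 1,3-dioxolan-2-yl member's makes a gap of +1.5 kcal/mol before the change and of +0.3 kcal/mol after, a move of 1.2 kcal/mol. For the 214 pairs counted in this class, which 201 reactions make up, 0.4 kcal/mol is the median size of a barrier's move and 0.5 kcal/mol that of a gap's; eight of ten gaps move by 1.0 kcal/mol or less; 120 of the pairs have a gap that is called in the gas phase: in the conductor-like model of acetonitrile the order is kept in 108 of these, turned round in none and too close to call in 12; the count takes in this pair too. Turning to a further pair of the class, carry the gap over from the gas phase to the conductor-like model of acetonitrile unchanged and allow 1.0 kcal/mol, which covers eight cases of ten; a barrier's own median move, 0.4 kcal/mol, does not exceed a gap's 0.5 kcal/mol; what is counted is what the change of medium does to a pair's gap, not the error of the continuum model. Worked on this pair: a move of 1.2 kcal/mol, beyond the allowance of 1.0 kcal/mol; the 1,3-dioxolan-2-yl member has the lower barrier in the gas phase; in the conductor-like model of acetonitrile the two are too close to call.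

How often such an estimate holds was counted on some computed cases of the class; for further cases it may hold less often.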